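Student: Take `c1n[c:4](C2CC2)[n:6][n:3][cH:9]1.CC(C)(Br)[C:7]#[CH:1]>>CC(C)(Br)[c:7]1[cH:9]cn[c:4](C2CC2)[cH:1]1.[N:6]#[N:3]`: how much does the barrier of this step depend on the level of theory?

Tutor: Start with the bonds. C9-C7 and C4-C1 form, while C9-N3 and N6-C4 break. In the six-membered ring of `[cH:9]1cn[c:4](C2CC2)[n:6][n:3]1`, N3 and N6 are neighbours, with C9 bonded to N3 and C4 bonded to N6. C7 and C1 are the two carbons of the triple bond in `[CH:1]#[C:7]C(C)(C)Br`. N3 and N6 leave the ring as `N#N`, and C7 and C1 take their places. The new ring of `CC(C)(Br)[c:7]1[cH:9]cn[c:4](C2CC2)[cH:1]1` is six-membered too, and it carries the cyclopropyl group on C4 and the carbon with the bromine on C7.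

As drawn, from left to right, this step is a Diels-Alder reaction of a triazine or pyridazine with an alkyne in which dinitrogen leaves in the same kinetic step. From the saddle point the path followed at this level leads down to the aromatic ring and dinitrogen and passes the bicyclic adduct's geometry without stopping at a minimum.

The saddle point and the minima on both sides were optimised at B3LYP-D3(BJ)/def2-SVP, and each other level here is a single point on those same structures. That leaves two questions. How high is the barrier at the geometry's own level? And how far does the number differ at the other levels, for the barrier and for the reaction energy?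

One convention comes with the numbers: unless something else is named, an energy here is an electronic energy at B3LYP-D3(BJ)/def2-SVP in the gas phase and a barrier is counted from the separated molecules. For the saddle point, the calculation gives a barrier of 18.9 kcal/mol at B3LYP-D3(BJ)/def2-SVP in the gas phase, in electronic energy, above the separated molecules. The step as a whole comes with a -97.9 kcal/mol reaction energy at B3LYP-D3(BJ)/def2-SVP in the gas phase, in electronic energy, between the separate, relaxed molecules of the two sides.

Now take M06-2X/def2-TZVP, on the same structures. The saddle point now stands at a barrier of 22.9 kcal/mol at M06-2X/def2-TZVP//B3LYP-D3(BJ)/def2-SVP in the gas phase, in electronic energy, above the separated molecules. For the step as a whole, these single points yield a -98.9 kcal/mol reaction energy at M06-2X/def2-TZVP//B3LYP-D3(BJ)/def2-SVP in the gas phase, in electronic energy, between the separate, relaxed molecules of the two sides. Set against the geometry's own level, in electronic energy in the gas phase, the change from B3LYP-D3(BJ)/def2-SVP to M06-2X/def2-TZVP//B3LYP-D3(BJ)/def2-SVP raises the barrier, counted from the separated molecules, by 4.0 kcal/mol.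

Another round of single points comes next, on those same structures. These place the saddle point at a barrier of 18.6 kcal/mol at PBE0-D3(BJ)/def2-TZVP//B3LYP-D3(BJ)/def2-SVP in the gas phase, in electronic energy, above the separated molecules. Across the whole step they yield a -98.0 kcal/mol reaction energy at PBE0-D3(BJ)/def2-TZVP//B3LYP-D3(BJ)/def2-SVP in the gas phase, in electronic energy, between the separate, relaxed molecules of the two sides. Set against the geometry's own level once more, in electronic energy in the gas phase, the change from B3LYP-D3(BJ)/def2-SVP to PBE0-D3(BJ)/def2-TZVP//B3LYP-D3(BJ)/def2-SVP moves the barrier, counted from the separated molecules, by 0.3 kcal/mol: the two values count as about the same.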